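`C[Si:7](C)(C)[CH2:6][C:1](c1ccccc1F)=[O:9]>>C[Si:7](C)(C)[O:9][C:1](c1ccccc1F)=[CH2:6]`

`C[Si:7](C)(C)[CH2:6][C:1](C1CC1)=[O:9]>>C[Si:7](C)(C)[O:9][C:1](C1CC1)=[CH2:6]`

One class holds both reactions shown: taken from left to right as drawn, either one is a 1,3-shift of a silyl group from carbon to oxygen.

Four atoms are common to the reacting part of both reactions: the carbon C1, the oxygen O9, the methylene carbon C6 and the silicon Si7, which bears three methyl groups. On the left-hand side of the 2-fluorophenyl member and of the cyclopropyl member stands a ketone: C1 is double-bonded to O9 and single-bonded to C6, and Si7 is attached to C6. On the right-hand side of each stands a silyl enol ether, with Si7 attached to O9 and C6 as a terminal methylene end on C1. The new bond is Si7-O9, and Si7-C6 is lost. C1-O9 drops to a single bond, and C6-C1 rises to a double bond. The two reactions differ in one group, the one on C1. In the 2-fluorophenyl member it is a benzene ring with a fluorine atom on the ring carbon next to the one joined to C1. In the cyclopropyl member it is a three-membered carbon ring joined to C1 through one of its carbons. On both sides of each reaction, this group stands directly on C1, an atom whose bonds change.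

Lower means more negative or less positive, and a lower member is named only where the two differ by more than 1.0 kcal/mol; for both members the reaction energy is taken between the reactant and the product, each at its lowest located minimum, right-hand side less left-hand side; reactants and products keep the structures optimised at B3LYP-D3(BJ)/def2-SVP, at whichever level their energy is computed; the reaction energies compared are electronic ones, for the gas phase.

At B3LYP-D3(BJ)/def2-SVP the reaction energy of the 2-fluorophenyl member is -5.8 kcal/mol and that of the cyclopropyl member -5.8 kcal/mol; the two are the same to the tenth: too close to call.

The 2-fluorophenyl member has a reaction energy of -8.8 kcal/mol at ωB97M-V/def2-TZVP, the cyclopropyl member one of -7.4 kcal/mol; the difference comes to 1.4 kcal/mol, and the lower value belongs to the 2-fluorophenyl member.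

On paper, the cyclopropyl member's reaction forwards and the 2-fluorophenyl member's backwards add up to an exchange, whose energy is the cyclopropyl member's reaction energy less the 2-fluorophenyl member's.

The 2-fluorophenyl member's reaction energy shifts by -3.0 kcal/mol between B3LYP-D3(BJ)/def2-SVP and ωB97M-V/def2-TZVP; the cyclopropyl member's shifts by -1.6 kcal/mol; the difference was 0.0 kcal/mol and becomes +1.4 kcal/mol: a change of 1.4 kcal/mol.

For 196 counted pairs from 185 reactions of the class, signs aside, the median is 1.6 kcal/mol for a reaction energy's shift and 0.6 kcal/mol for a difference's change, and 1.2 kcal/mol bounds the change in eight pairs out of ten; a lower member is named at B3LYP-D3(BJ)/def2-SVP in 145 pairs; at ωB97M-V/def2-TZVP that member stays lower in 129, gives way in none, and the call is too close in 16; this pair is one of the pairs counted for the class.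

For a pair of the class that was not counted, no correction is applied: the difference at B3LYP-D3(BJ)/def2-SVP is taken over at ωB97M-V/def2-TZVP, and eight times out of ten that misses by 1.2 kcal/mol or less; the lower member stays the lower in 129 of 145 pairs that can be ranked; a difference changes by 0.6 kcal/mol in the median, a reaction energy on its own shifts by 1.6 kcal/mol: at least twice as much; whether either level is right in itself, these counts do not say.

Held against that rule, this pair's difference changes by 1.4 kcal/mol, outside the rule's 1.2 kcal/mol; at B3LYP-D3(BJ)/def2-SVP no lower member can be named, while at ωB97M-V/def2-TZVP the 2-fluorophenyl member lies lower.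

How often such an estimate holds was counted on some computed cases of the class; for further cases it may hold less often.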